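Look at the groups on the reacting atoms in this reaction: `O=[C:9]1[CH2:3][C@@:7](c2ccccc2)(c2ccoc2)[O:2]1>>O=[C:9]=[CH2:3].c1ccc([C:7](c2ccoc2)=[O:2])cc1`. As drawn, from left to right, this step is a [2+2] cycloreversion of a beta-lactone to a ketene and a carbonyl compound.

Start at C7. It bears a phenyl group and a furan ring, and the furan is attached through a ring carbon that is not next to the furan oxygen. Its other two bonds go to O2 and to C3, so C7 carries four different groups and is the one stereocentre drawn in the molecule. What sits next to it? C3 is a plain methylene with two hydrogens and no other substituent, and it links C7 to C9. C9 is the carbonyl carbon of the lactone: it bears the exocyclic oxygen, and its remaining bond goes to O2, the ring oxygen. Go round these links and you come back to C7, so the ring has four atoms: O2, C9, C3 and C7.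

Which bonds have to change? Two ring bonds, which share no atom: C3-C7 breaks, and O2-C9 breaks. The other two ring bonds stay in place: C3-C9 rises to a double bond, and C7-O2 rises to a double bond. What comes out? Two molecules, and the ring is gone. One is ketene, `[CH2:3]=[C:9]=O`, in which C9 now bears its oxygen and a double bond to C3, and C3 has its two hydrogens. The other is the ketone `[O:2]=[C:7](c1ccccc1)c1ccoc1`, in which C7 holds the phenyl group, the furan ring and a double bond to O2, and the stereocentre is gone.

The geometries come from B3LYP-D3(BJ)/def2-SVP; the barriers, electronic energies in the gas phase, count from the reactant at its lowest located minimum. -1.6 kcal/mol: by so much this step's barrier moves from B3LYP-D3(BJ)/def2-SVP, 41.5 kcal/mol, to B3LYP-D3(BJ)/def2-TZVP, 39.9 kcal/mol. Over 161 steps of the class, computed alike, that change has a median of -2.7 kcal/mol; its middle eight tenths run from -3.6 kcal/mol to -2.3 kcal/mol: this step lies over the upper end of that span. A next step of this class computed alike: its barrier at B3LYP-D3(BJ)/def2-SVP plus the class's median, give or take 0.9 kcal/mol, is what to expect at B3LYP-D3(BJ)/def2-TZVP: it held in eight of ten or more of these steps. This step's own sum, 38.8 kcal/mol, misses its barrier at B3LYP-D3(BJ)/def2-TZVP by 1.1 kcal/mol: more than the allowance. This step's barrier is better taken from ωB97M-V/def2-TZVP, which on the same geometries gives 50.8 kcal/mol.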